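`C[c:4]1[cH:7][cH:9]oc(=O)[cH:3]1.FC(F)(F)[C:5]#[CH:2]>>C[C:4]1=[CH:7][C@@H:9]2OC(=O)[C@H:3]1[CH:2]=[C:5]2C(F)(F)F`

`O=c1o[cH:9][cH:7][c:4](C(F)(F)F)[cH:3]1.FC(F)(F)[C:5]#[CH:2]>>O=C1O[C@H:9]2[CH:7]=[C:4](C(F)(F)F)[C@@H:3]1[CH:2]=[C:5]2C(F)(F)F`

Taken from left to right as drawn, the one reaction is a Diels-Alder reaction of a 2-pyrone with an alkyne and so is the other.

Both reactions have the same alkyne on the left-hand side, with a hydrogen on C2 and a trifluoromethyl group on C5. Its partner in both is a six-membered ring of C3, C4, C7, C9, the ring oxygen and the carbonyl carbon. The right-hand side of each reaction holds one bicyclic molecule. It has two bonds that the left-hand side lacks: C3-C2 and C9-C5. Each joins one end of the alkyne to a ring carbon, and a new six-membered ring of C3, C2, C5, C9, C7 and C4 closes. C3 and C9 are the bridgehead atoms, and the ring oxygen and the carbonyl carbon form one of the bridges between them. No bond is gone. C3-C4 drops to a single bond, C7-C9 drops to a single bond, and C4-C7 rises to a double bond. C2-C5, a triple bond on the left-hand side, is a double bond on the right-hand side. The one group that is changed stands on C4: the methyl member carries a methyl group there, the trifluoromethyl member a trifluoromethyl group. On each side the group sits on C4, an atom whose ring bonds C3-C4 and C4-C7 change their order. C4 is next to C3, one end of the new bond C3-C2. One atom, C7, stands between C4 and C9, one end of the new bond C9-C5.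

The reaction energies compared are electronic ones, from the single level B3LYP-D3(BJ)/def2-SVP; which member has the lower, that is the more negative, reaction energy is said only for differences above 1.0 kcal/mol; reactants and products keep their gas-phase structures, and the solvent model is applied to these in a single-point calculation; for both members the reaction energy is taken between the separate, relaxed molecules of the two sides, right-hand side less left-hand side.

Taken in the gas phase, the reaction energy is -44.6 kcal/mol in the methyl member's case and -45.6 kcal/mol in the trifluoromethyl member's; the two differ by 1.0 kcal/mol: too close to call.

The methyl member has a reaction energy of -43.7 kcal/mol in a conductor-like polarizable continuum model of toluene, the trifluoromethyl member one of -45.3 kcal/mol; the difference comes to 1.6 kcal/mol, and the lower value belongs to the trifluoromethyl member.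

The difference, the trifluoromethyl member's reaction energy less the methyl member's, is itself a reaction energy: that of a formal exchange, the trifluoromethyl member's reaction run forwards and the methyl member's run backwards.

Between the gas phase and the conductor-like model of toluene the shifts in reaction energy are +0.9 kcal/mol for the methyl member, +0.3 kcal/mol for the trifluoromethyl member; the difference reads -1.0 kcal/mol in the gas phase and -1.6 kcal/mol in the conductor-like model of toluene and so changes by 0.6 kcal/mol.

From 315 reactions of this class 533 pairs were formed and counted: one reaction energy shifts by 1.1 kcal/mol and a pair's difference by 0.3 kcal/mol (median sizes); in eight pairs out of ten the difference changes by 0.5 kcal/mol at most; of 414 pairs with a lower member in the gas phase, that member is still the lower in the conductor-like model of toluene in 395, the other one in none, and the call is too close in 19; this pair was itself counted.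

Given a further pair from this class, carry the difference in the gas phase over unchanged; eight times out of ten the difference in the conductor-like model of toluene lies within 0.5 kcal/mol of that; in 395 of the 414 ranked pairs the lower member stays the same; one reaction energy alone shifts by 1.1 kcal/mol in the median, at least double the 0.3 kcal/mol of a difference; agreement between the two settings is counted; the accuracy of the continuum model is a separate matter.

In this pair the difference changes by 0.6 kcal/mol, outside the rule's 0.5 kcal/mol; no ranking can be given in the gas phase; in the conductor-like model of toluene the trifluoromethyl member is the lower.

How often such an estimate holds was counted on some computed cases of the class; for further cases it may hold less often.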